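`COC[C:1]1=[CH:2][CH2:3][S:8](=O)(=O)[CH2:7][CH:5]=[CH:10]1`

Two bonds have to break, C3-S8 and C7-S8, in `COC[C:1]1=[CH:2][CH2:3][S:8](=O)(=O)[CH2:7][CH:5]=[CH:10]1>>COC/[C:1]([CH:2]=[CH2:3])=[CH:10]/[CH:5]=[CH2:7].O=[S:8]=O`. As drawn, from left to right, this step is a cheletropic loss of sulfur dioxide from a 2,7-dihydrothiepine 1,1-dioxide to a hexa-1,3,5-triene whose middle double bond is cis along the chain. The reactant is a seven-membered ring of six carbons and one sulfur. S8 carries two oxygens and is joined to two methylene carbons, C3 and C7. From C3 the ring runs through C2 to C1, and from C7 it runs through C5 to C10; C1 and C10 are bonded to each other. The ring's two double bonds lie between C1 and C2 and between C5 and C10. C1 carries the methoxymethyl group, and C2, C5 and C10 each bear one hydrogen. S8 leaves with its two oxygens as sulfur dioxide, and the ring is open. C3-C2, C1-C10 and C5-C7 each rise to a double bond, and C2-C1 and C10-C5 each drop to a single bond. C3 and C7 are now the methylene ends of the triene, and C1 holds the methoxymethyl group on the middle double bond. Geometries from B3LYP-D3(BJ)/def2-SVP; on them electronic energies in the gas phase, barriers from the reactant at its lowest located minimum. This step's barrier reads 35.4 kcal/mol at M06-2X/def2-TZVP and 38.2 kcal/mol at ωB97M-V/def2-TZVP, a move by +2.8 kcal/mol. That move has a median of +2.7 kcal/mol in its class (109 steps computed alike) and runs from +2.5 kcal/mol to +3.0 kcal/mol in eight of ten: this step lies inside that span. For a next step of this class computed alike, add the class's median to its barrier at M06-2X/def2-TZVP and allow 0.3 kcal/mol either way for the barrier at ωB97M-V/def2-TZVP: the sum lay that near in eight of ten or more of the steps counted. Taken as it is, this step's barrier at M06-2X/def2-TZVP misses the one at ωB97M-V/def2-TZVP by 2.8 kcal/mol; the class's median added gives a sum of 38.1 kcal/mol, 0.1 kcal/mol away: within the allowance. The 109 steps counted include this step.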